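How high is the barrier of the step below, and what does one saddle point give under each way of quoting it? The step as drawn is `c12c(cn(-c3nc(-n4cccc4)c[n:3]c3)c1cccc2)CC(O)=O.c1c(ccc(c1)[CH2:9][Br:6])F>>c1c(c2c(cccc2)n1-c1nc(-n2cccc2)c[n+:3](c1)[CH2:9]c1ccc(cc1)F)CC(O)=O.[Br-:6]`. N3 is a ring nitrogen; both its ring neighbours are carbons that carry only hydrogen, and the next ring carbons bear the pyrrole nitrogen and the indole nitrogen, with a second ring nitrogen opposite N3. C9 is a methylene carbon that carries Br6 and a phenyl ring with fluorine para to it. In the product N3-C9 is a new bond, C9-Br6 is lost, N3 bears a positive formal charge and the bromine stands alone as bromide. In kind, the step is a substitution of halide by a pyridine-type ring nitrogen.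

How high does the saddle point stand above the reactants? Which kind of energy does that number belong to, and from which zero is it counted? For all that comes next, values are gas-phase electronic energy, measured from the separate molecules, where nothing else is named. The energies and coordinates are those of OrbMol v2, a neural network potential. On this footing this step has a barrier that comes to 27.1 kcal/mol above the isolated molecules, in electronic energy. The barrier belongs to a single starting conformer.

Now the kind of energy. In the treatment after Grimme each vibration's entropy lies between that of a harmonic oscillator and that of a free rotor, the softer the vibration the closer to the rotor, while zero-point energy and enthalpy stay harmonic. The barrier measured from the separate molecules rises by 15.0 kcal/mol when free energy (low modes treated after Grimme, 298 K, 1 atm) replaces electronic energy. The step then carries a barrier that comes to 42.1 kcal/mol above the isolated molecules, in free energy.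

From where is the count taken? Two partners offer two zeros: the separate molecules, or the minimum that they form as a pair. For the second of these the saddle point has a barrier that comes to 40.0 kcal/mol above the two partners' complex, in electronic energy. The electronic barrier is 12.9 kcal/mol higher from the complex of both partners than from the separated molecules. Beside it stands a barrier that comes to 40.1 kcal/mol above the complex of the two partners, in free energy. The potential approximates ωB97M-V in def2-TZVPD.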